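`CC[C:10]1=[C:3](C(F)(F)F)[O:6][C:4](=[O:8])[C:7]1=[O:9]>>CC[C:10]([C:3](C(F)(F)F)=[O:6])=[C:7]=[O:9].[C-:4]#[O+:8]`

`COC(=O)[C:10]1=[C:3](C(F)(F)F)[O:6][C:4](=[O:8])[C:7]1=[O:9]>>COC(=O)[C:10]([C:3](C(F)(F)F)=[O:6])=[C:7]=[O:9].[C-:4]#[O+:8]`

The pair shown is made of two reactions of a single class: from left to right as drawn, a loss of carbon monoxide from a furan-2,3-dione to an alpha-oxoketene each time.

The ethyl member carries an ethyl group on C10, and the methoxycarbonyl member carries a methoxycarbonyl group on that same atom; nothing else in the two drawings differs. The left-hand side of each reaction is a single molecule built on a five-membered ring of four carbons and one oxygen. Around that ring run C10, C3, O6, C4 and C7, with C7 closing back on C10. C10 and C3 are joined by a double bond, C3 also bears a trifluoromethyl group, and C4 and C7 are carbonyl carbons, with O8 on C4 and O9 on C7. The right-hand side of each reaction is two molecules: carbon monoxide, made of C4 and O8, and an open-chain ketene. The O6-C4 and C4-C7 bonds are gone, so the ring is open and C4 is bonded to O8 alone. No pair of atoms is newly joined. O6-C3 rises to a double bond, a ketone carbonyl on the carbon with the trifluoromethyl group. C7-C10 rises to a double bond, which completes the ketene. C10-C3 drops to a single bond. C4-O8, double on the left, is triple on the right. On both sides the changed group stands on an atom whose bonds change. The two bonds that break do not touch C10: C7, at one end of C4-C7, is a neighbour of C10, and O6, at one end of O6-C4, is bonded to C3, the other ring neighbour of C10.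

A difference of 1.0 kcal/mol or less is too close to call; above that, the lower reaction energy is the more negative or less positive one; only the medium changes; the reaction energies stay electronic and at B3LYP-D3(BJ)/def2-SVP; the four numbers rest on the structures optimised in the gas phase; right-hand side less left-hand side, taken between the separate, relaxed molecules of the two sides: that is either member's reaction energy.

The ethyl member's reaction energy in the gas phase amounts to 18.4 kcal/mol, the methoxycarbonyl member's to 13.5 kcal/mol: a difference of 4.9 kcal/mol, and the methoxycarbonyl member lies lower.

In a conductor-like polarizable continuum model of acetonitrile, 19.3 kcal/mol is computed as the reaction energy of the ethyl member, 15.1 kcal/mol as that of the methoxycarbonyl member; the two differ by 4.2 kcal/mol, with the methoxycarbonyl member the lower.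

Subtracting the ethyl member's reaction energy from the methoxycarbonyl member's gives the energy of a formal exchange: the methoxycarbonyl member's reaction forwards, the ethyl member's backwards.

From the gas phase to the conductor-like model of acetonitrile, +0.9 kcal/mol is the shift of the ethyl member's reaction energy and +1.6 kcal/mol that of the methoxycarbonyl member's; with its sign, the difference is -4.9 kcal/mol before and -4.2 kcal/mol after the change, 0.7 kcal/mol apart.

From 235 reactions of this class 341 pairs were formed and counted: signs aside, the median is 1.7 kcal/mol for a reaction energy's shift and 0.4 kcal/mol for a difference's change, and 1.0 kcal/mol bounds the change in eight pairs out of ten; a lower member can be named in the gas phase in 196 pairs: in the conductor-like model of acetonitrile the same member is lower in 185, the other in 1, and the call is too close in 10; that count includes this pair.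

If a further pair from the class is to be judged, estimate the difference in the conductor-like model of acetonitrile by the one in the gas phase; eight times out of ten the two lie within 1.0 kcal/mol; the lower member stays the lower in 185 of 196 pairs that can be ranked; one reaction energy alone shifts by 1.7 kcal/mol in the median, at least double the 0.4 kcal/mol of a difference; the accuracy of the continuum model is not what these counts test.

This pair: a change of 0.7 kcal/mol in the difference, within the 1.0 kcal/mol that covers eight pairs in ten; the ranking is the same both times: the methoxycarbonyl member lies lower in the gas phase and in the conductor-like model of acetonitrile.

How often such an estimate holds was counted on some computed cases of the class; for further cases it may hold less often.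

With the geometries unchanged, a better level, ωB97M-V/def2-TZVP, gives gas-phase reaction energies of +11.7 kcal/mol for the ethyl member and +6.1 kcal/mol for the methoxycarbonyl member.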